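In `CC(C)(C)[C:10]1=[CH:11][C@:2]2(Cl)[C:5](=O)[O:6][C@H:9]1[CH:3]=[CH:7]2` a lactone bridge spans a six-membered carbon ring. The carbonyl carbon C5 is bonded to C2, which also bears the chlorine, and the ring oxygen O6 is bonded to C9, which carries a hydrogen. The tert-butyl group sits on C10, next to C9. Two double bonds are drawn in the carbon ring, one between C10 and C11 and one between C3 and C7.

What must happen for carbon dioxide to leave? C2-C5 breaks and C9-O6 breaks. The bridge departs as `O=C=O`, and the carbon ring remains as the arene `CC(C)(C)[c:10]1[cH:9][cH:3][cH:7][c:2](Cl)[cH:11]1`, chlorine still on C2 and the tert-butyl group still on C10.

How high is the saddle point of this step, and how many numbers can bear that name? A convention comes before any answer: what follows is electronic energy at ωB97M-V/def2-TZVP on geometries from B3LYP-D3(BJ)/def2-SVP in the gas phase wherever nothing else is named, with each barrier counted from the reactant at its lowest located minimum. Under it the calculation finds a barrier of 19.6 kcal/mol in electronic energy above the reactant at its lowest located minimum at ωB97M-V/def2-TZVP//B3LYP-D3(BJ)/def2-SVP in the gas phase.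

What does the kind of energy do to this number? Zero-point energy is the vibrational energy that a molecule keeps even in its lowest vibrational state. With it included, the step shows a barrier of 18.0 kcal/mol in electronic energy with zero-point energy above the reactant at its lowest located minimum at ωB97M-V/def2-TZVP//B3LYP-D3(BJ)/def2-SVP in the gas phase. The next kind is the enthalpy, for which the computed value is a barrier of 18.1 kcal/mol in enthalpy above the reactant at its lowest located minimum at ωB97M-V/def2-TZVP//B3LYP-D3(BJ)/def2-SVP in the gas phase. The free energy comes next, and here the result is a barrier of 17.7 kcal/mol in free energy (harmonic, 1 atm) above the reactant at its lowest located minimum at ωB97M-V/def2-TZVP//B3LYP-D3(BJ)/def2-SVP in the gas phase.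

Does the treatment of the low modes matter? With that treatment the same saddle point has a barrier of 17.8 kcal/mol in free energy (low modes after Grimme, 1 atm) above the reactant at its lowest located minimum at ωB97M-V/def2-TZVP//B3LYP-D3(BJ)/def2-SVP in the gas phase.

Does the standard state matter for a step with one reactant molecule? At the other standard state the harmonic value is a barrier of 17.7 kcal/mol in free energy (harmonic, 1 M) above the reactant at its lowest located minimum at ωB97M-V/def2-TZVP//B3LYP-D3(BJ)/def2-SVP in the gas phase.

What do other levels give on the same geometries? Side by side, the barrier in electronic energy above the reactant at its lowest located minimum in the gas phase, always with the saddle point and the minima on both sides as optimised at B3LYP-D3(BJ)/def2-SVP, comes to 14.6 kcal/mol at B3LYP-D3(BJ)/def2-SVP, 14.4 kcal/mol at B3LYP/6-31G(d), 19.6 kcal/mol at M06-2X/6-311+G(d,p) and 19.6 kcal/mol at ωB97M-V/def2-TZVP. Taken one at a time against the level of the geometry, set against B3LYP-D3(BJ)/def2-SVP, B3LYP/6-31G(d)//B3LYP-D3(BJ)/def2-SVP moves the barrier, counted from the reactant at its lowest located minimum, by 0.2 kcal/mol, which counts as about the same, both in electronic energy in the gas phase. For the next functional, set against B3LYP-D3(BJ)/def2-SVP, M06-2X/6-311+G(d,p)//B3LYP-D3(BJ)/def2-SVP raises the barrier, counted from the reactant at its lowest located minimum, by 5.0 kcal/mol, both in electronic energy in the gas phase.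

What does a surrounding medium do? For toluene in one model, going from the gas phase to a conductor-like polarizable continuum model of toluene at B3LYP-D3(BJ)/def2-SVP, in electronic energy, moves the barrier, counted from the reactant at its lowest located minimum, by 0.4 kcal/mol, which counts as about the same. In the other toluene model, going from the gas phase to the SMD (solvation model based on density) continuum model of toluene at B3LYP-D3(BJ)/def2-SVP, in electronic energy, moves the barrier, counted from the reactant at its lowest located minimum, by 0.2 kcal/mol, which counts as about the same. For acetonitrile, going from the gas phase to a conductor-like polarizable continuum model of acetonitrile at B3LYP-D3(BJ)/def2-SVP, in electronic energy, moves the barrier, counted from the reactant at its lowest located minimum, by 0.7 kcal/mol, which counts as about the same. Finally, going from the gas phase to the SMD (solvation model based on density) continuum model of acetonitrile at B3LYP-D3(BJ)/def2-SVP, in electronic energy, moves the barrier, counted from the reactant at its lowest located minimum, by 0.5 kcal/mol, which counts as about the same.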